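Which bond gives way ahead of the others in the step drawn here?

The reaction as drawn is `N#CC[S:2](=O)CC#N.C[C:6](=[O:4])[O:7][OH:8]>>N#CC[S:2](=O)(CC#N)=[O:8].C[C:6]([OH:4])=[O:7]`. As drawn, from left to right, this step is an oxidation of a sulfoxide to a sulfone by a peracid. The barrier is computed for the neutral sulfoxide and the neutral peracid in the gas phase, so it gives no rate, and this step alone does not show how a sulfoxide compares with its sulfide. In the labels, partner A is `N#CC[S:2](=O)CC#N`, which bears S2, and partner B is `C[C:6](=[O:4])[O:7][OH:8]`, which bears H8, O4, C6, O7 and O8.

What has to change between the two sides? Two bonds form, S2-O8 and H8-O4, and two break, O8-H8 and O8-O7. In the same step C6-O4 drops to a single bond and O7-C6 rises to a double bond.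

What stands around these atoms? S2 bears one oxygen and two methylene groups, each of which carries a cyano group. O8 is bonded to O7 and H8, and O7 is joined to C6, which also holds O4 and a methyl group. The open questions are how far S2 has reached toward O8 at the saddle point, and how H8 travels from O8 to O4.

From what lengths do the two breaking bonds start? The calculation has an O8-O7 distance of 1.43 Å at the reactant end of the path and an O8-H8 distance of 0.99 Å.

And at the saddle point? The optimised structure has S2-O8 at 1.98 Å and H8-O4 at 1.49 Å and O8-H8 at 1.04 Å and O8-O7 at 1.86 Å at the transition state. Where is H8 between its two oxygens? H8-O4 at the transition state, 1.49 Å, is longer than O8-H8, 1.04 Å.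

Where do the two new bonds end up? The path finishes with an S2-O8 distance of 1.47 Å at the product end of the path and an H8-O4 distance of 0.98 Å.

How far has each bond come in terms of its order? Here the bond orders are of Wiberg's kind, in the IAO basis and the charges are IAO charges, at B3LYP-D3(BJ)/def2-SVP. O8-O7 has made 53% of its change in bond order at the transition state, and S2-O8 has made 38% of its change in bond order. H8-O4 has made 21% of its change in bond order, and O8-H8 has made 18% of its change in bond order.

Where between the two ends does the saddle point lie? The four forming and breaking bonds have made 32% of their change in bond order on average, and the transition state is early.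

In what sequence do the bonds move? Along the path O8-H8 lags behind O8-O7, and along the path O8-O7 changes before H8-O4. For the hydrogen, along the path H8-O4 and O8-H8 change together. Does anything stop on the way? The path has a single stage.

Which partner gives electrons? Partner A has given up 0.42 e of charge at the transition state, and partner B has taken up 0.42 e of charge at the transition state.

How high is the climb? As a convention, unless something else is named, an energy here is an electronic energy at ωB97M-V/def2-TZVP on geometries from B3LYP-D3(BJ)/def2-SVP in the gas phase and a barrier is counted from the complex of the two partners. The calculation arrives at a barrier of 31.3 kcal/mol above the complex of the two partners, in electronic energy at ωB97M-V/def2-TZVP//B3LYP-D3(BJ)/def2-SVP in the gas phase.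

What does it cost to bend each partner into shape, and what comes back from their contact? The 1.5 kcal/mol of electronic energy to distort partner A, the 31.3 kcal/mol of electronic energy to distort partner B and the electronic interaction energy of -21.4 kcal/mol between them add up to the barrier of 11.4 kcal/mol in electronic energy above the separated molecules at B3LYP-D3(BJ)/def2-SVP in the gas phase.

Where does the step end? The path closes with a reaction energy that comes to -70.1 kcal/mol between the minima at the two ends of the path, in electronic energy at ωB97M-V/def2-TZVP//B3LYP-D3(BJ)/def2-SVP in the gas phase.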